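Notes to self: read the groups off the drawing, then the numbers. The reaction as drawn: `COC(=O)C[C:2](=[O:3])[CH:8]=[C:4]=[O:6].C[C:7](C(F)(F)F)=[O:5]>>COC(=O)C[C:2]1=[CH:8][C:4](=[O:6])[O:5][C@@:7](C)(C(F)(F)F)[O:3]1`.

Left partner, `COC(=O)C[C:2](=[O:3])[CH:8]=[C:4]=[O:6]`. C2 is a ketone carbon, doubly bonded to O3. On one side it carries a methylene that leads on to the methyl ester group; on the other side it is bonded to C8. C8 bears one hydrogen and is doubly bonded to C4. C4 stands between C8 and O6 with a double bond to each, so C8, C4 and O6 make up a ketene unit, right next to the ketone carbon.

Right partner, `C[C:7](=[O:5])C(F)(F)F`. C7 is also a ketone carbon, doubly bonded to O5, and it bears a methyl group and a trifluoromethyl group.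

Now the product, `COC(=O)C[C:2]1=[CH:8][C:4](=[O:6])[O:5][C@@:7](C)(C(F)(F)F)[O:3]1`. It is a six-membered ring of four carbons and two oxygens, with the methylene arm and its ester still attached outside the ring. O3 is now bonded to C2 and to C7, and O5 to C7 and to C4. So two new bonds have to appear in this one step, O3-C7 and C4-O5, both between carbon and oxygen. No atom leaves and no bond breaks outright; everything else is a change of order. Going round the ring, O3-C2 drops to a single bond, C2-C8 rises to a double bond, C8-C4 drops to a single bond, and C7-O5 drops to a single bond. C4 ends up with three neighbours: C8, O6 and the ring oxygen O5. C7 goes from three neighbours to four, namely the methyl group, the trifluoromethyl group, O3 and O5, and it is drawn as a stereocentre with one configuration.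

How high is the saddle point between these two ends?

Energies are electronic, at B3LYP-D3(BJ)/def2-SVP; the barrier is counted from the complex of the two partners; each number in a solvent rests on single points at the gas-phase geometries and is set against the gas phase; 0.5 kcal/mol or less counts as about the same. The calculation finds for this ring closure a barrier of 8.2 kcal/mol in the gas phase. Acetonitrile raises the barrier by 0.7 kcal/mol in the conductor-like model and raises it by 0.1 kcal/mol in SMD: the second counts as about the same as in the gas phase. Toluene raises the barrier by 0.3 kcal/mol in the conductor-like model and lowers it by 0.4 kcal/mol in SMD: both count as about the same as in the gas phase. Between the two solvents in the conductor-like model the barrier differs by 0.4 kcal/mol, which counts as about the same. The charges are IAO charges. The labelled atoms are the ketone carbon C2 with its oxygen O3, the ketene atoms C8, C4 and O6, and the ketone carbon C7 with its oxygen O5, and at them O3-C7 and C4-O5 form, C2-C8 rises to a double bond, and O3-C2, C8-C4 and C7-O5 each drop to a single bond. Signs aside, the labelled atoms bear about as much charge at the transition state as at the reactant end of the path. Take 100 steps computed alike whose labelled atoms bear about as much charge, signs aside, at the transition state: acetonitrile in the conductor-like model lowers the barrier in 47 of them, leaves it about the same in 35 and raises it in 18; this step is among the 18 with the higher barrier; in SMD acetonitrile leaves this step's barrier about the same.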